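`O=C(NCC[C:4](c1cnc2ncccn12)=[O:5])c1ccc[nH]1.[RuH2:1]<-1<-2(<-[P](C(C)C)(CC[NH:3]1CC[P]2(C(C)C)C(C)C)C(C)C)<-[C-]#[O+]`

Our organic partner is a ketone: C4 carries O5, a fused imidazopyrimidine, which joins a five-membered ring to a six-membered ring, and a chain ending in a pyrrole amide. It is bound to the metal through no atom in the drawing, and we set it beside its partner, a ruthenium dihydride: ketone and ruthenium dihydride, `O=C(NCC[C:4](c1cnc2ncccn12)=[O:5])c1ccc[nH]1.[RuH2:1]<-1<-2(<-[P](C(C)C)(CC[NH:3]1CC[P]2(C(C)C)C(C)C)C(C)C)<-[C-]#[O+]>>O=C(NCC[C@@H:4](c1cnc2ncccn12)[O-:5])c1ccc[nH]1.[RuH+:1]<-1<-2(<-[P](C(C)C)(CC[NH:3]2CC[P]1(C(C)C)C(C)C)C(C)C)<-[C-]#[O+]`. The origin of coordinates and energies is OrbMol v2 (a neural network potential). On the metal we find hydrides, and our eye goes to H1 and to the amine N3, which bears H3. At the start Ru1 bears carbon monoxide and an amine pincer with two diisopropylphosphino arms. The drawing shows a hydride transfer from ruthenium to a carbonyl carbon, which gives an ion pair. As the drawing has it, C4-H1 forms while Ru1-H1 breaks.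

The drawing leaves us with questions. Do the partners stand apart before the step? How far has H1 travelled at the saddle point? Does it let go of Ru1 after the step, and what becomes of H3?

The two molecules lie together as a single complex at the start. Bond lengths at the start and the end are left out, as too few were checked. At the transition state we read the moving hydrogen first. C4-H1 is 1.59 Å in the transition state, and Ru1-H1 reads 1.79 Å at the transition state. At the transition state the angle Ru1-H1-C4 comes to 143°. Then we turn to the amine and the oxygen. O5···H3 is 1.78 Å in the transition structure, and at the saddle point N3-H3 stands at 1.04 Å. The angle N3-H3-O5 measures 160° at the transition state. At the transition state O5-C4 comes to 1.26 Å, and Ru1-N3 is 2.18 Å in the transition state. After the step, we return to our last questions. Though it is not drawn, at the end H1 is still held by Ru1 as well. H3 stays on N3, and at the end it holds O5 in an ion pair, and its own move was not followed.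

Now we turn to the energies. OrbMol v2 approximates ωB97M-V/def2-TZVPD, and a small network taught at this level on similar steps corrected the electronic energies. The electronic energies contain no zero-point energy, and a hydrogen moves in this step. Gas-phase electronic energy is meant, measured from the starting minimum. The path crosses a saddle point 7.9 kcal/mol above the start. Only one starting conformer and arrangement of the partners was followed. The second minimum sits 4.7 kcal/mol above the first. From that ion pair we read a barrier that comes to 3.2 kcal/mol for the way back.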